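The forecaster thought at once of the two groups that hang on the reacting ends. I put the drawing down before going on: `CCOC(=O)[C:7]#[N+:6][O-:5].CCO[C:9]#[CH:8]>>CCOC(=O)[c:7]1[n:6][o:5][c:9](OCC)[cH:8]1`.

As drawn, from left to right, this step is a 1,3-dipolar cycloaddition of a nitrile oxide to an alkyne.

Partner A is `CCOC(=O)[C:7]#[N+:6][O-:5]`, which bears O5, N6 and C7, and partner B is `[CH:8]#[C:9]OCC`, which bears C8 and C9.

I read the drawing slowly. C7 bears the ester group. C9 bears the ethoxy group. C8 is the end of the alkyne and carries a hydrogen. The drawing needs two new bonds: C7-C8 forms and O5-C9 forms. The product is a five-membered ring of O5, N6, C7, C8 and C9. I fix that in my head and go back to the forecast.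

The forecaster reasoned that the ester group would pull density out of the dipole. It inferred that C7 would be the electrophilic end and O5 the nucleophilic end. The forecaster thought the ethoxy group would push density toward C8. It expected C9 to be the partially positive carbon. The forecaster concluded that this pairing would be a matched polar one. It expected C7 to reach for C8 early on and O5 to close onto C9 later. The forecaster pictured a clearly uneven transition state. It expected a C7-C8 distance noticeably shorter than the O5-C9 distance.

Then the height. The forecaster reasoned that complementary groups would make the orbital gap small. It expected charge transfer to stabilise the transition state and to keep the barrier down. The forecaster argued that the ring closure would be strongly exothermic. It concluded that the transition state should look like the reactants, with long forming bonds. In the forecaster's view the transition state would be early.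

Now I go through the calculation, one question at a time. The shape of the path comes up before any distance. The path runs in one stage.

I take the carbon-carbon contact now. The finished ring has C7-C8 measuring 1.42 Å at the product end of the path. The saddle point has C7-C8 measuring 2.12 Å at the transition state. The forecast of 2.20 Å for C7-C8 was 0.08 Å too long, which counts as a hit.

Now the carbon-oxygen contact. The finished ring has O5-C9 measuring 1.35 Å at the product end of the path. The saddle point has O5-C9 measuring 3.05 Å at the transition state. On the oxygen side, the forecast of 2.55 Å for O5-C9 was 0.50 Å too short.

Distances are one measure. Bond orders are my next one. The charges are IAO charges and the bond orders are of Wiberg's kind, in the IAO basis, at B3LYP-D3(BJ)/def2-SVP. The saddle point has C7-C8 with a bond order of 0.29 at the transition state and O5-C9 with a bond order of 0.10. The bonds inside the partners come next, and here I find N6-O5 with a bond order of 1.45, C7-N6 with a bond order of 2.05 and C8-C9 with a bond order of 2.45.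

How far have the new bonds come? C7-C8 has covered 23% of the way to its product bond order, and O5-C9 has covered 8% of the way to its product bond order. The two forming bonds have made 16% of their change in bond order on average. I also note a synchronicity of 0.53 at the transition state. The blind forecast that the transition state would be early holds: this is an early transition state.

Now the energy questions. Unless something else is named, barriers are counted from the complex of the two partners and given in electronic energy, in the gas phase, at ωB97M-V/def2-TZVP//B3LYP-D3(BJ)/def2-SVP.

I begin with the frontier orbitals. The gap from the HOMO of partner B to the LUMO of partner A at B3LYP-D3(BJ)/def2-SVP, 4.7 eV, is smaller than the gap from the HOMO of partner A to the LUMO of partner B at B3LYP-D3(BJ)/def2-SVP, 8.9 eV.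

What does it cost to deform each partner to its shape in the saddle point? The electronic distortion energy of partner B at B3LYP-D3(BJ)/def2-SVP in the gas phase, 4.2 kcal/mol, is smaller than that of partner A, 12.6 kcal/mol. Against that stands an electronic interaction energy of -12.9 kcal/mol between the two distorted partners at the transition state at B3LYP-D3(BJ)/def2-SVP in the gas phase.

I look at the two ends of the path. The calculation places there a reaction energy of -92.1 kcal/mol at ωB97M-V/def2-TZVP//B3LYP-D3(BJ)/def2-SVP in the gas phase, in electronic energy, between the minima at the two ends of the path.

How high is the barrier? One set of structures, the saddle point and the minima on both sides as optimised at B3LYP-D3(BJ)/def2-SVP, gives a barrier in electronic energy above the complex of the two partners in the gas phase of 10.7 kcal/mol at B3LYP-D3(BJ)/def2-SVP, 11.4 kcal/mol at B3LYP-D3(BJ)/def2-TZVP, 16.6 kcal/mol at M06-2X/def2-TZVP, 14.8 kcal/mol at ωB97X-D/6-311+G(d,p) and 15.6 kcal/mol at ωB97M-V/def2-TZVP. The blind forecast of 11.0 kcal/mol for the barrier in electronic energy above the complex of the two partners at ωB97M-V/def2-TZVP//B3LYP-D3(BJ)/def2-SVP in the gas phase was 4.6 kcal/mol too low.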